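`N[C:3]([C:6](=[O:1])[NH:8]N)=[CH2:4]`

Notes to self, starting from the drawings. Both reactants carry a terminal methylene carbon C4 doubly bonded to C3, and C3 is joined to the carbonyl carbon C6, which bears O1 and the hydrazide nitrogen N8. The amino member is `[CH2:4]=[C:3](N)[C:6](=[O:1])[NH:8]N` and the methyl member is `[CH2:4]=[C:3](C)[C:6](=[O:1])[NH:8]N`. The group that varies sits on C3, an atom that neither gains nor loses a partner but stands next to both C4 and C6. In the drawn reaction `N[C:3]([C:6](=[O:1])[NH:8]N)=[CH2:4]>>N[C:3](=[C:6]=[O:1])[CH2:4][NH:8]N` the bond N8-C4 forms and N8-C6 breaks, while C3-C4 drops to a single bond and C6-C3 rises to a double bond. The reacting atoms form a ring of four atoms at the transition state.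

The forecaster pictured negative charge building on C3 as N8 bridges the two carbons. It reasoned that a methyl group would do little either way. The forecaster argued that the amino lone pair would push density onto C4 and would stabilise the conjugated reactant. It expected C4 to become a poorer acceptor for N8, and it expected the lone pair to repel the charge gathering on C3. The forecaster thought that this conjugation would be lost on the way up, so the amino member should start from a deeper point. It therefore expected the methyl member to have the lower barrier.

A convention to fix beforehand: unless something else is named, an energy here is an electronic energy at ωB97M-V/def2-TZVP on geometries from B3LYP-D3(BJ)/def2-SVP in the gas phase, and a barrier is counted from the minimum at the reactant end of the path. On the order of the two barriers, the blind forecast that the methyl member would have the lower barrier holds: the barrier in electronic energy above the minimum at the reactant end of the path at ωB97M-V/def2-TZVP//B3LYP-D3(BJ)/def2-SVP in the gas phase for the amino member, 67.0 kcal/mol, is higher than that for the methyl member, 61.6 kcal/mol. The blind forecast of 4.0 kcal/mol for the gap by which the methyl member would lie below the other, both barriers taken in electronic energy above the minimum at the reactant end of the path at ωB97M-V/def2-TZVP//B3LYP-D3(BJ)/def2-SVP in the gas phase, came out 1.4 kcal/mol too small, which counts as a hit. Stated from one member to the other, the barrier in electronic energy above the minimum at the reactant end of the path at ωB97M-V/def2-TZVP//B3LYP-D3(BJ)/def2-SVP in the gas phase of the amino member lies 5.4 kcal/mol above that of the methyl member.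

Now the two saddle points, bond by bond. C4 is the neighbour of C3 that receives N8, and for that contact C4-N8 at the transition state of the methyl member, 1.91 Å, and N8-C4 at the transition state of the amino member, 1.88 Å, are about the same. For the bond to the carbonyl carbon, N8-C6 at the transition state of the methyl member, 1.53 Å, and that bond at the transition state of the amino member, 1.53 Å, are about the same. A word on terms: by bond order is meant the Wiberg bond order in the IAO basis, at B3LYP-D3(BJ)/def2-SVP. On progress, the mean share of their change in bond order that the two forming and breaking bonds have made at the transition state of the methyl member, 43%, and that at the transition state of the amino member, 44%, are about the same. Within the amino member, at the transition state of the amino member, N8-C6 is less advanced than N8-C4. As for how evenly the bonds change, the synchronicity at the transition state of the methyl member, 0.71, and that at the transition state of the amino member, 0.71, are about the same. By position along the path, the transition state is central in both members. That leaves where each step ends: the reaction energy in electronic energy between the minima at the two ends of the path at ωB97M-V/def2-TZVP//B3LYP-D3(BJ)/def2-SVP in the gas phase for the amino member, 36.0 kcal/mol, is higher than that for the methyl member, 25.9 kcal/mol.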